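`C1CC1[C:4]#[N+:5][O-:8].CO/[CH:7]=[CH:9]/C#N`

The carbon C4 of the nitrile oxide `C1CC1[C:4]#[N+:5][O-:8]` bears a cyclopropyl group and no hydrogen. It is joined by a triple bond to N5, which carries a positive formal charge and is bonded in turn to O8, which carries a negative one. The alkene `CO/[CH:7]=[CH:9]/C#N` has one hydrogen on each end of its double bond: C7 also bears a methoxy group, C9 also bears a cyano group, and these two groups are drawn on opposite sides of the double bond. The reaction as drawn is `C1CC1[C:4]#[N+:5][O-:8].CO/[CH:7]=[CH:9]/C#N>>CO[C@@H:7]1[C:4](C2CC2)=[N:5][O:8][C@H:9]1C#N`.

Which end of the alkene meets which end of the nitrile oxide? The drawn product answers it: C4 is bonded to C7, the carbon with the methoxy group, and O8 is bonded to C9, the carbon with the cyano group. C4-C7 and O8-C9 are the two new bonds, and no bond breaks. C4-N5 drops to a double bond, C7-C9 drops to a single bond, and O8-N5 is drawn as a single bond on both sides of the arrow. The product has a five-membered isoxazoline ring made up of C4, N5, O8, C9 and C7, and it is drawn without formal charges. C7 and C9 are stereocentres in the product, each with its one hydrogen, and the methoxy and cyano groups stand on neighbouring ring atoms. The cyclopropyl group stays on C4, and its three-membered ring is untouched, as is the triple bond of the cyano group. At the transition state the reacting atoms form a ring of five atoms.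

Each number in a solvent rests on single points at the gas-phase geometries, in electronic energy at B3LYP-D3(BJ)/def2-SVP, and is set against the gas phase; the barrier is counted from the complex of the two partners; up to 0.5 kcal/mol counts as about the same. The calculation finds for this step a barrier of 24.2 kcal/mol in the gas phase. The conductor-like model lowers the barrier by 2.1 kcal/mol in acetonitrile and lowers it by 1.1 kcal/mol in toluene. SMD lowers the barrier by 2.3 kcal/mol in acetonitrile and lowers it by 0.6 kcal/mol in toluene. The conductor-like model and SMD lie within 0.5 kcal/mol of each other in the barrier, for each solvent. Charges are IAO charges. The labelled atoms are C4, N5 and O8 of the nitrile oxide and C7 and C9 of the alkene, and at them C4-C7 and O8-C9 form, C4-N5 drops to a double bond and C7-C9 drops to a single bond, while O8-N5 stands as a single bond in both drawings. The labelled atoms bear 0.32 e less charge, whatever its sign, at the transition state than at the reactant end of the path. In every 100 steps computed alike whose labelled atoms bear over 0.10 e less charge, signs aside, at the transition state, acetonitrile in the conductor-like model lowers the barrier in 31, raises it in 32 and leaves it about the same in 37: this step belongs to the 31 with the lower barrier; in SMD acetonitrile lowers this step's barrier.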